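`[c:2]1([c:7]([c:9](/[CH:6]=C/c2ccc(cc2)OC)cc(OC)c1)-[c:8]1[o:3]c2c(c([c:4]1[OH:1])=O)ccc(C)c2)[O:5]C`

The groups beside the moving bond C7-C8 are read from the drawing first: `[c:2]1([c:7]([c:9](/[CH:6]=C/c2ccc(cc2)OC)cc(OC)c1)-[c:8]1[o:3]c2c(c([c:4]1[OH:1])=O)ccc(C)c2)[O:5]C`. Next to the axis, C9 bears an alkene or imine carbon, C2 bears a methoxy group, C4 bears a hydroxy group and O3 is bare. C7 belongs to a benzene ring, and the arm on C9 ends in a methoxy-bearing benzene ring. C8 belongs to a six-membered ring containing O3 and a ketone, fused to a methyl-bearing benzene ring. No bond forms or breaks: this is the passage of two joined aromatic rings through a common plane. Going through the plane brings C9 past O3 and C2 past C4. Behind energies and geometries stands OrbMol v2 (a neural network potential).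

The forecaster saw a crowded aryl ring with ortho groups on both flanks, facing a core whose only real ortho substituent was the hydroxyl on C4, and judged the whole a heavily loaded biaryl softened by the geometry at the bare O3. The styryl carbon passing O3 looked tight but tolerable to the forecaster, for the vinyl arm could splay and turn out of its ring plane. The forecaster took O5 against the hydroxyl on C4 as the harder contact, yet reasoned that the hydroxyl hydrogen could swing from the carbonyl toward O5 and offset part of the repulsion with a hydrogen bond. The methoxy methyl was pictured pointing away, with both rings bending and the angles at C7 and C8 opening. This route seemed the easier flat passage, as it avoided styryl against hydroxyl. The forecaster therefore settled on a moderate barrier, well under truly locked biaryls and well over simple ones. At the start, conjugation pulled toward flatness, but the ortho groups were judged to hold the rings strongly twisted.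

The calculated path runs from the start through the saddle point to the end. At the start the angle between the two ring planes is about 60°, at the transition state 2°, at the end about 70°. The guess for the twist at the start, 62°, lay about 2° too wide. The dihedral angle C9-C7-C8-C4 measures 176° at the saddle point. C7-C8 stands at 1.50 Å in the transition state, against 1.47 Å at the start and 1.47 Å at the end. The angle C2-C7-C8 moves from 120° through 123° at the transition state to 119°. H6 sits on the alkene carbon bonded to C9. Where C9 passes O3, H6···O3 closes to 2.33 Å at the saddle point. O5 is the methoxy oxygen on C2, and O1 is the hydroxy oxygen on C4. Where C2 passes C4, O5···O1 closes to 2.46 Å in the transition structure.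

How tall is the barrier for this passage? The zero is the starting form, in gas-phase electronic energy. The calculation gives a barrier of 14.2 kcal/mol. A single starting conformer lies behind the barrier. The guess for the barrier, 15.0 kcal/mol, proved 0.8 kcal/mol too high. The potential was trained to match ωB97M-V in def2-TZVPD. Start and end carry the same bonds. The end minus the start is 0.6 kcal/mol, too little to call one the lower. Only this passage was computed, not the one that brings C9 past C4.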